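`O=[C:9]1[CH2:6][C:1](c2ccncc2)=[C:3](Cl)[CH2:5][O:8]1>>O=[C:9]=[O:8].Cl[C:3]([C:1](c1ccncc1)=[CH2:6])=[CH2:5]`

`O=[C:9]1[CH2:6][C:1](c2cccc(Cl)c2)=[C:3](Cl)[CH2:5][O:8]1>>O=[C:9]=[O:8].Clc1cccc([C:1](=[CH2:6])[C:3](Cl)=[CH2:5])c1`

Each of the two reactions drawn here, read from left to right, is a retro-hetero-Diels-Alder loss of carbon dioxide from a 3,6-dihydro-2-pyranone to a diene.

The ring is the same in both reactions: six members, five carbons and one oxygen, a cyclic ester with one double bond and a chlorine on one end of that double bond. Going round it from the carbonyl carbon C9, one meets the methylene C6, then C1, then C3, which bears the chlorine, then the methylene C5, then the ring oxygen O8, which is bonded to C9. The double bond lies between C1 and C3.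

Two bonds break, C6-C9 and C5-O8, and no bond forms between atoms that were apart. Along the ring, C6-C1 rises to a double bond, C3-C5 rises to a double bond, O8-C9 rises to a double bond, and C1-C3 drops to a single bond. The carbonyl oxygen stays on C9, and C9 leaves with O8 as carbon dioxide, the product common to both reactions. The four carbons C6, C1, C3 and C5 remain a chain and make up the other product, a diene with methylene ends at C6 and C5 and the chlorine on C3.

The one change is the ring on C1. In the 4-pyridyl member it is a pyridine joined through the carbon para to its nitrogen; in the 3-chlorophenyl member it is a benzene ring with a chlorine meta to the point of attachment. This group sits directly on C1, an atom of the reacting ring whose two ring bonds change order, and next to C6, whose bond to C9 breaks. Its own bond to C1 stays intact, and it ends up on the diene.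

One set of geometries, from B3LYP-D3(BJ)/def2-SVP, serves both kinds of energy, and the harmonic frequencies come from there too; the numbers compared are barriers at B3LYP-D3(BJ)/def2-SVP in the gas phase; a gap is called only where it is larger than 1.0 kcal/mol; both members' barriers are counted from the reactant at its lowest located minimum; to get the zero-point-corrected energy, the harmonic vibrations' zero-point energy is added to the electronic energy.

For the 4-pyridyl member the barrier in electronic energy is 43.5 kcal/mol, for the 3-chlorophenyl member it is 39.4 kcal/mol, a gap of 4.1 kcal/mol with the 3-chlorophenyl member as the lower.

In the zero-point-corrected energy, the 4-pyridyl member has a barrier of 40.8 kcal/mol and the 3-chlorophenyl member one of 36.9 kcal/mol: the 3-chlorophenyl member has the lower one, by 3.9 kcal/mol.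

The barriers move by -2.7 kcal/mol for the 4-pyridyl member and by -2.5 kcal/mol for the 3-chlorophenyl member between electronic energy and the zero-point-corrected energy; the gap between the two, counted as the 3-chlorophenyl member's barrier less the 4-pyridyl member's, changes from -4.1 kcal/mol to -3.9 kcal/mol, by 0.2 kcal/mol.

With 387 pairs of 306 reactions of this class counted, barriers move by 2.5 kcal/mol in the median, gaps by 0.1 kcal/mol, each taken without its sign; in eight of ten pairs the gap moves by 0.4 kcal/mol at most; the order that is called in electronic energy, in 267 pairs, stands in the zero-point-corrected energy in 257, is turned round in none and is too close to call in 10; this pair is one of those counted.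

If a further pair of this class is in question, take the gap in electronic energy as the estimate of the gap in the zero-point-corrected energy, usually to within 0.4 kcal/mol; the barriers themselves move at least twice as far: 2.5 kcal/mol in the median against 0.1 kcal/mol; these numbers leave aside how near the harmonic treatment comes to the truth.

For this pair the gap's move is 0.2 kcal/mol: within the 0.4 kcal/mol of eight in ten; the order of the two holds, with the 3-chlorophenyl member the lower in electronic energy as in the zero-point-corrected energy.

How often such an estimate holds was counted on some computed cases of the class; for further cases it may hold less often.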